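The reactant `FC(F)[C:9]#[C:4][CH2:3][O:5][CH:7]=[CH2:2]` is a vinyl ether whose oxygen O5 carries a propargylic methylene, C3. On one side of O5 stand C7 and the terminal methylene C2. On the other side stand C3 and the two alkyne carbons C4 and C9, and C9 bears the difluoromethyl group.

What has to happen on the way to `FC(F)[C:9]([CH2:2][CH:7]=[O:5])=[C:4]=[CH2:3]`? C2-C9 forms and O5-C3 breaks. C7-O5 rises to a double bond and C2-C7 drops to a single bond, which leaves an aldehyde. C3-C4 rises to a double bond and C4-C9 drops to a double bond, which leaves an allene. At the transition state the reacting atoms form a ring of six atoms.

How high would one put the climb from the structures alone? The forecaster reasoned that the linear alkyne must bend to accept the new bond at C9, which should cost something against an all-alkene case. It thought the difluoromethyl group would draw electron density from the attacked carbon and so should ease bond formation. The forecaster judged that these two effects would roughly cancel, so that an ordinary value for an aliphatic rearrangement of this type was expected.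

And the energy of the whole step? The forecaster argued that gaining a carbonyl group should release energy. It reasoned that turning the alkyne into an allene would take back part of that gain.

A number needs its convention: barriers are counted from the reactant at its lowest located minimum; unless something else is named they are given in electronic energy, in the gas phase, at ωB97M-V/def2-TZVP//B3LYP-D3(BJ)/def2-SVP.

From the lowest minimum of the reactant the calculation finds a 27.6 kcal/mol barrier in electronic energy above the reactant at its lowest located minimum at ωB97M-V/def2-TZVP//B3LYP-D3(BJ)/def2-SVP in the gas phase. On the height of the saddle point, the blind forecast of 31.0 kcal/mol for the barrier in electronic energy above the reactant at its lowest located minimum at ωB97M-V/def2-TZVP//B3LYP-D3(BJ)/def2-SVP in the gas phase was 3.4 kcal/mol too high.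

What if the count starts where the path itself ends on the reactant side? That starting point gives a 27.6 kcal/mol barrier in electronic energy above the minimum at the reactant end of the path at ωB97M-V/def2-TZVP//B3LYP-D3(BJ)/def2-SVP in the gas phase.

What do other levels make of the same geometries? Keeping the structures of the saddle point and of the minima on both sides as B3LYP-D3(BJ)/def2-SVP gave them, the barrier in electronic energy above the reactant at its lowest located minimum in the gas phase is 23.7 kcal/mol at B3LYP-D3(BJ)/def2-SVP, 24.5 kcal/mol at B3LYP-D3(BJ)/def2-TZVP, 23.0 kcal/mol at PBE0-D3(BJ)/def2-TZVP, 27.0 kcal/mol at ωB97X-D/6-311+G(d,p) and 27.6 kcal/mol at ωB97M-V/def2-TZVP. Against the level of the geometry, set against B3LYP-D3(BJ)/def2-SVP, ωB97X-D/6-311+G(d,p)//B3LYP-D3(BJ)/def2-SVP raises the barrier, counted from the reactant at its lowest located minimum, by 3.3 kcal/mol, both in electronic energy in the gas phase.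

There remains the balance between the two sides, computed as a reaction energy in electronic energy between the separate, relaxed molecules of the two sides at ωB97M-V/def2-TZVP//B3LYP-D3(BJ)/def2-SVP in the gas phase that comes to -25.8 kcal/mol. The blind forecast of -14.0 kcal/mol for the reaction energy in electronic energy between the separate, relaxed molecules of the two sides at ωB97M-V/def2-TZVP//B3LYP-D3(BJ)/def2-SVP in the gas phase was 11.8 kcal/mol too high.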